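Which bonds change in the step `C[CH2:8][O:7][NH:9]CN>>C[CH2:8][N@H+:9](CN)[O-:7]`, and what barrier does the step have? C8-N9 has to form and C8-O7 has to break. In this step a carbon-nitrogen bond forms and a carbon-oxygen bond breaks; the steps of its class, steps that start from one molecule, taken from two public data sets and computed anew, all share this pattern of bonds between the same elements. For the class it counts which bonds change and which of them share an atom, nothing else in the molecule; no member has more than 10 non-hydrogen atoms. The reactant, `C[CH2:8][O:7][NH:9]CN`, is a neutral open chain of six heavy atoms. Its C8 is a methylene carbon that carries a methyl group and is bonded to O7. O7 links C8 to N9, and N9 bears one hydrogen and an aminomethyl group, whose carbon stands between N9 and a terminal primary amino nitrogen. The two changing bonds share C8, and O7 and N9, the atoms at their other ends, are bonded to each other. The ethyl group, C8 with its methyl carbon, passes from O7 to its neighbour N9. In the product, `C[CH2:8][N@@H+:9]([O-:7])CN`, the new C8-N9 bond gives N9 four substituents: the ethyl group, the aminomethyl group, O7 and hydrogen. N9 now bears a formal positive charge and is drawn as a stereocentre with a defined configuration. O7, with N9 as its sole neighbour, bears a formal negative charge. Counted from the minimum at the reactant end of the path: electronic energies, gas phase, geometries from B3LYP-D3(BJ)/def2-SVP throughout. At B3LYP-D3(BJ)/def2-SVP this step's barrier is 75.8 kcal/mol, at ωB97M-V/def2-TZVP 74.7 kcal/mol: a move by -1.1 kcal/mol. Over 120 steps of the class, computed alike, that change has a median of -0.6 kcal/mol; its middle eight tenths run from -2.1 kcal/mol to +3.6 kcal/mol: this step lies inside that span. Here the allowance outweighs the class's median move, -0.6 kcal/mol; take the barrier at B3LYP-D3(BJ)/def2-SVP of a next step computed alike and add the median of its class; the barrier at ωB97M-V/def2-TZVP should lie within 4.2 kcal/mol of that: of the steps counted, eight of ten or more bear that out. Taken as it is, this step's barrier at B3LYP-D3(BJ)/def2-SVP misses the one at ωB97M-V/def2-TZVP by 1.1 kcal/mol; the sum with the median, 75.2 kcal/mol, is 0.5 kcal/mol off, within the allowance. This step belongs to the 120 steps counted.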